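The reactant `[H]/[N:3]=[C:2]([O:5]C)/[C:7](C)=[C:6](/C)O` has a methoxy group on C2, next to C7, and a hydroxyl group and a methyl group on C6; the reaction as drawn leads to `C[O:5][C:6](C)(O)[C:7](C)=[C:2]=[NH:3]`.

What changes in this step is this: a carbon-oxygen bond forms, a carbon-oxygen bond breaks, a carbon-carbon single bond becomes a double bond and a carbon-carbon double bond becomes a single bond; the class of this step holds steps that start from one molecule, taken from two public data sets and computed anew, that share one pattern of such changes with it. Membership goes by the changing bonds and by which of them share an atom, not by what else the molecule bears; the largest member has 10 non-hydrogen atoms.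

The reactant is an imidate and an enol in one chain. C2 is doubly bonded to N3, which bears one hydrogen, and singly bonded to C7. C7, which bears a methyl group, is doubly bonded to C6. O5 is the oxygen of the methoxy group. The C2-O5 bond breaks and the C6-O5 bond forms, and the methoxy group passes from C2 to C6. C6-C7 drops to a single bond and C2-C7 rises to a double bond. At the saddle point O5, C2, C7 and C6 form a ring of four atoms, and N3 lies outside it. The product is a ketenimine: C2 now bears no substituent of its own, only its double bonds to C7 and N3. C6 now bears four single bonds, to the methoxy oxygen, the hydroxyl group, the methyl group and C7, which makes it a hemiketal carbon.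

Barriers from the minimum at the reactant end of the path, in electronic energy, in the gas phase, on geometries optimised at B3LYP-D3(BJ)/def2-SVP. -0.7 kcal/mol: by so much this step's barrier moves from B3LYP/def2-SVP, 56.9 kcal/mol, to B3LYP-D3(BJ)/def2-SVP, 56.2 kcal/mol. The class's own record, 302 steps computed alike: a median move of -0.4 kcal/mol, eight of ten from -1.1 kcal/mol to +0.2 kcal/mol: this step lies inside that span. The class's median move is small, -0.4 kcal/mol, so it is the allowance that counts; for a next step of this class computed alike, add the class's median to its barrier at B3LYP/def2-SVP and allow 0.7 kcal/mol either way for the barrier at B3LYP-D3(BJ)/def2-SVP: eight of ten or more of the counted steps lay inside. Left as it stands, this step's 56.9 kcal/mol at B3LYP/def2-SVP lies 0.7 kcal/mol from its barrier at B3LYP-D3(BJ)/def2-SVP; adding the median gives 56.5 kcal/mol and leaves 0.3 kcal/mol: within the allowance. This step is one of the 302 steps counted.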